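`O=[C:5]=[C:2](Cl)Cl.CC[C:6]#[C:3]C`

Only one thing separates these two reactions: the ethyl group on C6 is replaced by a 1,3-dioxolan-2-yl group. Here is the ethyl member as drawn: `O=[C:5]=[C:2](Cl)Cl.CC[C:6]#[C:3]C>>CC[C:6]1=[C:3](C)[C:5](=O)[C:2]1(Cl)Cl`. The 1,3-dioxolan-2-yl member brings `CC#CC1OCCO1` to the same partner, `O=C=C(Cl)Cl`, and ends at `CC1=C(C2OCCO2)C(Cl)(Cl)C1=O`.

Read the drawing with me. What has to happen? Two bonds form, C2-C6 and C5-C3, while C2-C5 drops to a single bond and C3-C6 drops from a triple to a double bond. Each product holds a four-membered ring. And where does the varied group sit? On C6 itself, an atom that gains a bond in this step, so you are looking at a change right at the reacting centre.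

That leaves you with some open questions. What does the swap do to the barrier? What does it do to the bond on C6, and to the bond at the far side of the ring? And where does the step end in each case?

Take the barrier now. The setting, unless another is named: electronic energy, ωB97M-V/def2-TZVP//B3LYP-D3(BJ)/def2-SVP, the gas phase, with a barrier measured from the complex of the two partners. On that footing, from the ethyl member to the 1,3-dioxolan-2-yl member the barrier in electronic energy above the complex of the two partners at ωB97M-V/def2-TZVP//B3LYP-D3(BJ)/def2-SVP in the gas phase goes up by 2.2 kcal/mol, from 15.8 kcal/mol to 18.0 kcal/mol.

Next, open up each transition state and judge the two for yourself. You will need one convention for what follows: the bond orders are of Wiberg's kind, in the IAO basis, at B3LYP-D3(BJ)/def2-SVP. Start with C2-C6, the bond that closes on C6 itself, and hold it against C5-C3. C5-C3 at the transition state of the ethyl member, 1.72 Å, is shorter than C2-C6, 2.75 Å, and C2-C6 at the transition state of the 1,3-dioxolan-2-yl member, 2.72 Å, is longer than C5-C3, 1.74 Å. Now put the two members side by side: the two members are about the same in the C5-C3 distance, the mean share of their change in bond order that the two forming bonds have made and the synchronicity, all at the transition state.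

Which of the two new bonds has come further inside each structure? At the transition state of the ethyl member, C2-C6 is less advanced than C5-C3, and at the transition state of the 1,3-dioxolan-2-yl member, C2-C6 is less advanced than C5-C3. And where on the path do these structures stand? In the calculation, the transition state is early in both members.

Now go to the far end of the path, where the four-membered ring is complete. The reaction energy in electronic energy between the minima at the two ends of the path at ωB97M-V/def2-TZVP//B3LYP-D3(BJ)/def2-SVP in the gas phase for the ethyl member, -53.4 kcal/mol, and that for the 1,3-dioxolan-2-yl member, -53.5 kcal/mol, are about the same.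

One last look, for you to weigh against the two barriers you have already seen. The ethyl member has a barrier for the ethyl member of 12.6 kcal/mol in electronic energy above the complex of the two partners at B3LYP-D3(BJ)/def2-SVP in the gas phase. The 1,3-dioxolan-2-yl member has a barrier for the 1,3-dioxolan-2-yl member of 14.5 kcal/mol in electronic energy above the complex of the two partners at B3LYP-D3(BJ)/def2-SVP in the gas phase.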